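What is the barrier of the step `C=CC[N+:3](=[CH2:5])[O-:1].O=C[CH:4]=[CH2:9]>>C=CC[N:3]1[CH2:5][CH2:9][C@H:4](C=O)[O:1]1` in each of two calculations on one set of geometries, and what does the result give for a next step of its class?

In the nitrone `C=CC[N+:3](=[CH2:5])[O-:1]`, the reacting atoms C5 and O1 are both bonded to N3: C5 is a methylene end, double-bonded to N3, and O1 is the oxygen with the formal negative charge, while N3 carries the formal positive charge and an allyl group. In propenal `O=C[CH:4]=[CH2:9]`, the reacting atoms are the two carbons of the vinyl double bond: C9 is a methylene end, and C4 carries one hydrogen and the formyl group. As drawn, from left to right, this step is a 1,3-dipolar cycloaddition of a nitrone to an alkene.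

Two bonds form, each between an end of the nitrone and an end of the vinyl group: C5-C9 joins the two methylene ends, and O1-C4 joins the oxygen to the carbon that bears the formyl group. C5-N3 drops to a single bond, and C9-C4 drops to a single bond. N3-O1 is drawn as a single bond on both sides. The allyl group on N3 and the formyl group on C4 are drawn unchanged from left to right. The transition state is endo, with the formyl group s-cis to the reacting double bond of propenal, and at the saddle point the reacting atoms form a ring of five atoms. The product `C=CC[N:3]1[CH2:5][CH2:9][C@H:4](C=O)[O:1]1` holds a new ring of five atoms, closed by the two new bonds. In it N3 and O1 carry no formal charge, and C4 is a stereocentre as drawn, bearing the formyl group, O1, C9 and one hydrogen.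

Gas phase, electronic energies, barriers from the complex of the two partners; the geometries come from B3LYP-D3(BJ)/def2-SVP. The two molecules first bind to a complex that lies 9.4 kcal/mol below them at B3LYP-D3(BJ)/def2-SVP; the saddle point lies above that complex and 1.1 kcal/mol below the separated molecules: hence the barriers here count from the complex. The depth of the complex is no sharp number here: in a double-zeta basis close partners borrow each other's basis functions, and that lowers both the complex and the transition state by a few kcal/mol against the separated molecules. The barrier of this step: 8.3 kcal/mol at B3LYP-D3(BJ)/def2-SVP; 10.3 kcal/mol at B3LYP-D3(BJ)/def2-TZVP; the move, +2.0 kcal/mol. Among the 386 steps of its class computed alike the median move is +2.5 kcal/mol; between +1.7 kcal/mol and +3.1 kcal/mol lie eight of ten: this step lies inside that span. What to allow for on a next step of this class computed alike: 0.8 kcal/mol around the barrier at B3LYP-D3(BJ)/def2-SVP with the class's median added, as in eight of ten or more of these steps. On this step itself 8.3 kcal/mol with the median added gives 10.8 kcal/mol, 0.5 kcal/mol from the 10.3 kcal/mol at B3LYP-D3(BJ)/def2-TZVP: within that allowance; taken as it is, the barrier at B3LYP-D3(BJ)/def2-SVP misses that at B3LYP-D3(BJ)/def2-TZVP by 2.0 kcal/mol; this step is one of the 386 steps counted.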